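The bonds at issue in `C1CC([C:8](=[O:5])[SiH3:6])C1>>C1CC([C:8][O:5][SiH3:6])C1` are two: Si6-O5 forms and Si6-C8 breaks, and silicon passes from the carbon to the oxygen of one carbonyl group. The starting molecule is a silyl ketone. Its carbonyl carbon C8 carries O5 through a double bond, and it carries Si6 and a cyclobutyl group through single bonds. The carbocycle in the molecule has four atoms. Si6 carries three hydrogens besides C8. O5 is bonded to C8 alone, and C8 stands between O5 and Si6, with one atom separating the two that meet. In the same step C8-O5 drops to a single bond. The product is a carbene: C8 now bears two groups, O5 and the cyclobutyl group. O5 now bears both C8 and Si6, and Si6 has O5 where C8 stood.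

48 reactions that we have computed ourselves make up a card (the numbers of one class's reactions, counted together) of this reaction's class: each is, as drawn, a 1,2-shift of silicon from carbon to oxygen in an acylsilane; these reactions all start from an acylsilane with three hydrogens or three methyl groups on silicon, or an acetylsilane with two hydrogens and a carbon group on silicon. Measured from the minimum at the reactant end of the path, every barrier here is an electronic energy at ωB97M-V/def2-TZVP//B3LYP-D3(BJ)/def2-SVP in the gas phase. On the card the middle eight tenths of the barriers run from 27.7 kcal/mol to 30.5 kcal/mol, around a median of 29.3 kcal/mol. Tried on its own members, each left out in turn, the median of the others misses the calculated barrier by 0.9 kcal/mol on the mean; 85% of these estimates lie within two kcal/mol. Without this reaction in the count the card's median, its estimate, is 29.3 kcal/mol. 29.7 kcal/mol is the barrier from this reaction's own calculation. This barrier lies inside the span in which eight of ten of the card's barriers lie. The estimate is 0.4 kcal/mol too low; this miss is smaller than the card's mean error, 0.9 kcal/mol. At the saddle point, Si6-O5: between 1.81 Å and 1.89 Å in eight of ten of the card's reactions, 1.84 Å by the card's estimate, 1.81 Å in the calculation; Si6-C8: between 2.04 Å and 2.09 Å in eight of ten of the card's reactions, 2.06 Å by the card's estimate, 2.09 Å in the calculation.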